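A forecaster working from the drawing alone had the structures, the bonds that change, the level and the medium, and no number from the calculation. The step as drawn is `N#C[C:5]1=[C:9](C#N)[C@@:7]2(C3CC3)[CH:10]=[CH:3][C@@H:4]1[CH2:6][CH2:1]2>>N#C[c:5]1[c:9](C#N)[c:7](C2CC2)[cH:10][cH:3][cH:4]1.[CH2:6]=[CH2:1]`. As drawn, from left to right, this step is a retro-Diels-Alder loss of an alkene from a bicyclooctadiene to an arene. The reactant `N#C[C:5]1=[C:9](C#N)[C@@:7]2(C3CC3)[CH:10]=[CH:3][C@@H:4]1[CH2:6][CH2:1]2` has two bridgehead carbons, C7 and C4, linked by three bridges. One bridge runs through C9 and C5, which each carry a cyano group and share a drawn double bond. Another runs through C10 and C3, also joined by a double bond. The remaining bridge is the saturated pair C1 and C6. Any two bridges, with the bridgeheads, make up a six-membered ring. C7 bears a cyclopropyl group, and C4 bears only a hydrogen. Two bonds break, C7-C1 and C4-C6. C1 and C6 leave as `[CH2:6]=[CH2:1]`, and the six remaining ring carbons end up in the arene `N#Cc1cccc(C2CC2)c1C#N`. C6-C1 rises to a double bond. In the arene, the two cyano groups stand on neighbouring carbons, and the cyclopropyl group stands next to one of them.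

The forecaster reasoned that the bridgeheads would set the two breaking bonds apart. It argued that the cyclopropyl group should stabilise electron deficiency or radical character developing at C7. With only a hydrogen on C4, its bond to C6 should lag. The forecaster concluded that C7-C1 would be clearly the longer of the two at the transition state. For the energy, the forecaster reasoned that forming the arene would be a strong driving force and that the two conjugated cyano groups would add to it. A simple diene with the same bridge and without these groups would need more energy. The cost of breaking two carbon-carbon single bonds at once should still weigh on the barrier. The forecaster pictured the ring flattening as the two bonds lengthen. It judged that the bonds would have stretched part of the way and that the ring would be not yet planar. The forecaster concluded that the transition state would be central.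

Energy is the first question. What follows is electronic energy at B3LYP-D3(BJ)/def2-TZVP on geometries from B3LYP-D3(BJ)/def2-SVP in the gas phase wherever nothing else is named, with each barrier counted from the reactant at its lowest located minimum. For the step as a whole, the calculation finds a -6.1 kcal/mol reaction energy in electronic energy between the separate, relaxed molecules of the two sides at B3LYP-D3(BJ)/def2-TZVP//B3LYP-D3(BJ)/def2-SVP in the gas phase. The path has a single stage. The climb from `N#CC1=C(C#N)[C@@]2(C3CC3)C=C[C@@H]1CC2` comes out as a barrier of 25.7 kcal/mol in electronic energy above the reactant at its lowest located minimum at B3LYP-D3(BJ)/def2-TZVP//B3LYP-D3(BJ)/def2-SVP in the gas phase. The blind forecast of 36.0 kcal/mol for the barrier in electronic energy above the reactant at its lowest located minimum at B3LYP-D3(BJ)/def2-TZVP//B3LYP-D3(BJ)/def2-SVP in the gas phase came out 10.3 kcal/mol too high.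

The geometry comes next. The optimised structures have a C7-C1 distance of 1.58 Å at the reactant end of the path and a C7-C1 distance of 2.14 Å at the transition state. The forecast of 2.34 Å for C7-C1 came out 0.20 Å too long. The other breaking bond, at the bridgehead that bears the hydrogen, shows a C4-C6 distance of 1.57 Å at the reactant end of the path and a C4-C6 distance of 2.06 Å at the transition state. The forecast of 2.12 Å for C4-C6 came out 0.06 Å too long, which counts as a hit. C4-C6 at the transition state, 2.06 Å, is shorter than C7-C1, 2.14 Å.

Electronic structure is the last question. The charges are IAO charges and the bond orders are of Wiberg's kind, in the IAO basis, at B3LYP-D3(BJ)/def2-SVP. The saddle point carries C7-C1 with a bond order of 0.44 at the transition state and C4-C6 with a bond order of 0.49. Between the two leaving carbons stands C6-C1 with a bond order of 1.42. Turning to the carbons that stay in the ring, the calculation has C7-C9 with a bond order of 1.15, C7-C10 with a bond order of 1.18 and C5-C4 with a bond order of 1.16. Beside these come C4-C3 with a bond order of 1.19, C9-C5 with a bond order of 1.47 and C3-C10 with a bond order of 1.68. The two leaving carbons start with -0.23 e on C6 at the reactant end of the path and -0.23 e on C1. The saddle point gives them -0.26 e on C6 at the transition state and -0.27 e on C1.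

C7-C1 stands at 53% of its change in bond order, and C4-C6 stands at 49% of its change in bond order. The two breaking bonds have made 51% of their change in bond order on average. C7-C1 and C4-C6 are about equally far along at the transition state, with a synchronicity of 0.96 at the transition state. On the position of the saddle point along the path: the blind forecast that the transition state would be central holds: the saddle point is central. On the same geometries the more reliable ωB97M-V/def2-TZVP gives this step a barrier of 34.7 kcal/mol and a reaction energy of +3.9 kcal/mol. In electronic energy the step is therefore uphill, not downhill.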